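Notes to self on one fragmentation step, `C=[CH:7][CH:1](C)[C:9](=[O:4])[NH:2]C>>C[CH:1]=[C:9]=[O:4].C=[CH:7][NH:2]C`.

What sits where in the reactant `C=[CH:7][CH:1](C)[C:9](=[O:4])[NH:2]C`. C1 is a carbon with four different neighbours: a methyl group, a hydrogen, the vinyl carbon C7 and the carbonyl carbon C9. C9 carries O4 as a double bond and is bonded to N2. N2 has one hydrogen and one methyl group. C7 is the inner carbon of the vinyl group, with a terminal methylene end next to it.

The products are `C[CH:1]=[C:9]=[O:4]` and `C=[CH:7][NH:2]C`. Setting the two sides next to each other gives the bookkeeping. C1-C7 breaks. N2-C9 breaks. N2-C7 forms. C1-C9 rises to a double bond. The vinyl group therefore sits on carbon in the reactant and on nitrogen in the product, and the piece that keeps C1, C9 and O4 holds two cumulated double bonds. The atoms C1, C7, N2 and C9 close a ring of four atoms at the saddle point.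

What would one expect from the drawings alone? The forecaster reasoned that a four-membered ring of reacting atoms should overlap poorly, and it reasoned that the amide bond to be given up is strong. The forecaster thought the two methyl groups would help only slightly. It therefore expected a barrier above ordinary pericyclic values. On the geometry, the forecaster pictured enolate-like character on C1 and C9 as the carbon-carbon bond stretches, and it pictured iminium-like character on C7 and N2. The forecaster concluded that this polarisation should let C1-C7 give way while N2-C7 would still be only partly made. Both distances were expected to be long, and C1-C7 was expected to be the further along of the two by share of bond order moved.

Now the saddle point itself. The calculation gives 1.66 Å for N2-C7 and 1.98 Å for C1-C7 and 1.57 Å for N2-C9 at the transition state. On the new bond to nitrogen: the forecast of 2.05 Å for N2-C7 came out 0.39 Å too long. On the carbon-carbon bond that is given up: the forecast of 2.15 Å for C1-C7 came out 0.17 Å too long.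

Lengths of different bond types are awkward to set side by side, and bond orders are the tool for that. A word on definitions: the charges are IAO charges and the bond orders are of Wiberg's kind, in the IAO basis, at B3LYP-D3(BJ)/def2-SVP on the data set's geometries. The calculation gives N2-C7 with a bond order of 0.70 at the transition state and C1-C7 with a bond order of 0.48. For the two bonds that are given up, the bond order of C1-C7 at the transition state, 0.48, is smaller than that of N2-C9, 0.76. In shares of each bond's own change, N2-C7 stands at 60% of its change in bond order at the transition state, and C1-C7 stands at 53% of its change in bond order. On the forecaster's ranking of these two: the blind forecast that C1-C7 would be further along than N2-C7 at the transition state has the numbers leaning against it: they put N2-C7 ahead, though not by enough on every measure for a firm call. For the amide bond, N2-C9 stands at 37% of its change in bond order at the transition state. Comparing the two bonds at nitrogen, at the transition state, N2-C9 is less advanced than N2-C7. As for where the saddle point stands between the two sides, the transition state is central, and the calculation assigns it a synchronicity of 0.87 at the transition state.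

Does the ring show the charge pattern that was pictured? The calculation puts -0.25 e on C1 at the transition state and 0.41 e on C9. On the other pair it puts -0.01 e on C7 and -0.20 e on N2.

Energies next, with the convention stated once: unless something else is named, an energy here is an electronic energy at B3LYP-D3/TZVP in the gas phase, and a barrier is counted from the reactant as the data set optimised it on its own. The energies are the RGD1 data set's own, at B3LYP-D3/TZVP; the set assigned the saddle point to this reaction with a trained classifier and reports no path followed from it at a DFT level; bond orders and charges are ours, at B3LYP-D3(BJ)/def2-SVP on the data set's geometries. How high is the climb? The calculation gives an 87.2 kcal/mol barrier in electronic energy at B3LYP-D3/TZVP in the gas phase (above the reactant as the data set optimised it on its own). Held against that number, the blind forecast of 58.0 kcal/mol for the barrier in electronic energy at B3LYP-D3/TZVP in the gas phase (above the reactant as the data set optimised it on its own) came out 29.2 kcal/mol too low. For the two sides, the calculation gives a reaction energy of 39.4 kcal/mol in electronic energy at B3LYP-D3/TZVP in the gas phase (between the molecules of the two sides, each as the data set optimised it on its own). For the way back, from the two products to the amide, the calculation gives a 47.8 kcal/mol reverse barrier in electronic energy at B3LYP-D3/TZVP in the gas phase (above the separate products, each as the data set optimised it on its own).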